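Frontier orbitals open this step, and they belong to two molecules: partner A is `FC(F)[C:7]#[N+:4][S-:6]`, which bears N4, S6 and C7, and partner B is `C/[CH:3]=[N:9]/c1ccccc1`, which bears C3 and N9. Unless something else is named, an energy here is an electronic energy at ωB97M-V/def2-TZVP on geometries from B3LYP-D3(BJ)/def2-SVP in the gas phase, and a barrier is counted from the separated molecules. Partner A has the HOMO of partner A at -6.7 eV at B3LYP-D3(BJ)/def2-SVP and the LUMO of partner A at -1.5 eV at B3LYP-D3(BJ)/def2-SVP. Partner B has the HOMO of partner B at -6.2 eV at B3LYP-D3(BJ)/def2-SVP and the LUMO of partner B at -1.0 eV at B3LYP-D3(BJ)/def2-SVP.

Electrons can pass from the filled orbital of one partner into the empty orbital of the other, and the drawing allows both directions. Which pairing has the narrower gap? The gap from the HOMO of partner A to the LUMO of partner B at B3LYP-D3(BJ)/def2-SVP, 5.7 eV, is larger than the gap from the HOMO of partner B to the LUMO of partner A at B3LYP-D3(BJ)/def2-SVP, 4.7 eV.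

With the orbitals placed, the structures come next. As drawn, the reaction is `FC(F)[C:7]#[N+:4][S-:6].C/[CH:3]=[N:9]/c1ccccc1>>C[C@H:3]1[C:7](C(F)F)=[N:4][S:6][N:9]1c1ccccc1`. As drawn, from left to right, this step is a 1,3-dipolar cycloaddition of a nitrile sulfide to an imine. This way round is computed here as a rival to the other one; whether partners of these two kinds take it in an experiment is not said here.

What has to change? Two bonds form, C7-C3 and S6-N9, and none breaks as drawn. The C3-N9 bond drops to a single bond, and the C7-N4 triple bond drops to a double bond. The product is a five-membered ring. A difluoromethyl group sits on C7, a methyl group on C3 and a phenyl group on N9. Do both new bonds arise in a single passage, or does an intermediate stand between them? The path runs in one stage.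

How close are the reacting atoms at the saddle point? The optimised structure has lengths of 2.08 Å for C7-C3 and 2.79 Å for S6-N9 at the transition state. The ring, once closed, has C7-C3 at 1.53 Å at the product end of the path and S6-N9 at 1.77 Å.

Which of the two new bonds has come further? The bond orders are of Wiberg's kind, in the IAO basis and the charges are IAO charges, at B3LYP-D3(BJ)/def2-SVP. In the calculation, C7-C3 has made 38% of its change in bond order at the transition state, and S6-N9 has made 22% of its change in bond order. Along the path S6-N9 lags behind C7-C3. The two multiple bonds of the partners stand at a C7-N4 bond order of 2.05 at the transition state and a C3-N9 bond order of 1.53.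

Where between the two ends does this structure lie? This is an early transition state.

Has charge passed from one partner to the other by then? The saddle point carries a net charge of 0.01 e on partner A at the transition state and a net charge of -0.01 e on partner B at the transition state.

How high is the climb from the separated molecules? The computed answer is an 11.7 kcal/mol barrier in electronic energy above the separated molecules at ωB97M-V/def2-TZVP//B3LYP-D3(BJ)/def2-SVP in the gas phase.

What does it cost to bend each partner into shape, and what does their contact pay back? The 16.0 kcal/mol of electronic energy to distort partner A, the 7.6 kcal/mol of electronic energy to distort partner B and the electronic interaction energy of -20.2 kcal/mol between them add up to the barrier of 3.4 kcal/mol in electronic energy above the separated molecules at B3LYP-D3(BJ)/def2-SVP in the gas phase.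

Where does the step end, once the ring is closed and relaxed? It ends with a reaction energy in electronic energy between the separate, relaxed molecules of the two sides at ωB97M-V/def2-TZVP//B3LYP-D3(BJ)/def2-SVP in the gas phase that comes to -44.0 kcal/mol.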